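Question: what barrier does the calculation give for the step that turns `CC(C)[C:6]1([NH2:9])C[CH2:5]1` and `[CH2:4]=[NH:8]` into `[H]/N=C(/CCCN)C(C)C`, and how do the numbers differ between levels of theory?

Answer: C4-C5 forms and N8-H9 forms, while C5-C6 breaks and N9-H9 breaks. C6-N9 rises to a double bond and C4-N8 drops to a single bond. In the amine, C6 carries N9 of the amino group and an isopropyl group, and it belongs to a three-membered ring that also holds C5. That ring opens when C5-C6 breaks. H9 travels from N9 to N8. The new open chain runs from C6 through the remaining ring methylene and C5 to C4, and it ends in the amino group at N8.

At the saddle point the reacting atoms C4, C5, C6, N9, H9 and N8 form a ring of six atoms. This saddle point and the minima on both sides were optimised at B3LYP-D3(BJ)/def2-SVP, and every other level here is a single point on those geometries. How high does the saddle point stand above the separated molecules? What do the other levels give, and by how much does each differ from the geometry's own level?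

What follows is electronic energy at B3LYP-D3(BJ)/def2-SVP in the gas phase wherever nothing else is named, with each barrier counted from the separated molecules. For this step the calculation finds a barrier in electronic energy above the separated molecules at B3LYP-D3(BJ)/def2-SVP in the gas phase that comes to 37.6 kcal/mol. A single point on the same structures then yields a barrier in electronic energy above the separated molecules at B3LYP/def2-SVP//B3LYP-D3(BJ)/def2-SVP in the gas phase that comes to 43.3 kcal/mol. The remaining level gives a barrier in electronic energy above the separated molecules at M06-2X/def2-TZVP//B3LYP-D3(BJ)/def2-SVP in the gas phase that comes to 50.4 kcal/mol.

What does the dispersion term contribute? At B3LYP-D3(BJ)/def2-SVP, in electronic energy, the D3(BJ) dispersion term lowers the barrier, counted from the separated molecules, by 5.7 kcal/mol. And what is the shift at the remaining level? Set against B3LYP-D3(BJ)/def2-SVP, M06-2X/def2-TZVP//B3LYP-D3(BJ)/def2-SVP raises the barrier, counted from the separated molecules, by 12.8 kcal/mol, both in electronic energy in the gas phase.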